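What happens, bond by bond, when the sulfenic acid adds to the terminal alkyne in this step? The alkyne `CC(C)(C1CCC1)[C:1]#[CH:2]` has a hydrogen on C2, and on C1 a carbon that bears two methyl groups and a cyclobutyl ring. The sulfenic acid `C[S:8][OH:3]` has a methyl group on S8, and O3 stands between S8 and H3. The product is the vinyl sulfoxide `CC(C)(C1CCC1)[C:1](=[CH2:2])[S@:8](C)=[O:3]`. The step drawn here, read from left to right, is a syn addition of a sulfenic acid to an alkyne over five centres, giving the vinyl sulfoxide.

In the alkyne, C1 and C2 are joined by a triple bond; in the product they are joined by a double bond. On the product side C2-H3 is a new bond and C1-S8 is a new bond, and O3-H3 is lost. H3 passes from O3 to C2, and C2 is now a methylene end carrying the former H3 and the hydrogen it had in the alkyne. In the product C1 bears S8 and the carbon with the methyl groups and the ring. The sulfur-oxygen bond is drawn single in the acid and double in the product, where S8 is drawn as a stereocentre bearing O3, a methyl group and C1.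

Reaction energies are differences between the separate, relaxed molecules of the two sides; electronic energies in the gas phase are used throughout; the geometries come from B3LYP-D3(BJ)/def2-SVP and stay the same at both levels. At B3LYP/def2-SVP this step's reaction energy is -13.7 kcal/mol; at B3LYP-D3(BJ)/def2-SVP it is -23.7 kcal/mol; that is a shift of -10.0 kcal/mol. Over 289 counted steps of this class, the shift has its median at -7.2 kcal/mol; -9.7 kcal/mol to -5.6 kcal/mol holds eight of ten; this step is among those counted and lies under that span. As to a further step of the class, the estimate of the reaction energy at B3LYP-D3(BJ)/def2-SVP is the value at B3LYP/def2-SVP less 7.2 kcal/mol, allowing 2.5 kcal/mol, as far as that span reaches from the median; what the margin covers is the shift's spread among the counted steps, not the error of either level. For this step the rule yields -13.7 kcal/mol less 7.2 kcal/mol, that is -20.9 kcal/mol; at B3LYP-D3(BJ)/def2-SVP the calculation gives -23.7 kcal/mol, a gap of 2.8 kcal/mol, outside the margin.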